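`CN(C)C(=O)[C:1](=[CH2:6])[CH2:4][N:7]=[N+:2]=[N-:3]`

Let us begin with what has to happen at the atoms: one bond has to be made, N3-C6, and one has to be broken, N7-C4. We write the whole change on the board, labels and all: `CN(C)C(=O)[C:1](=[CH2:6])[CH2:4][N:7]=[N+:2]=[N-:3]>>CN(C)C(=O)[C:1]([CH2:6][N:3]=[N+:2]=[N-:7])=[CH2:4]`. As drawn, from left to right, this step is a [3,3]-sigmatropic shift of an allylic azide (Winstein rearrangement). The molecules on the two sides of this step are the same, though atoms have changed places: the step is degenerate.

Now we read the left-hand side slowly. C6, C1 and C4 make a chain of three carbons, and C1 is the middle one. C1 carries the dimethylamide group, whose nitrogen bears two methyl groups. C1 is double-bonded to the methylene end C6 and single-bonded to C4. C4 has two hydrogens as drawn, and it holds the azide through N7. From N7 the azide runs through N2, the atom with the formal positive charge, to N3, the terminal atom with the formal negative charge.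

On the right-hand side we find the same groups with the atoms in new places. C1 carries the dimethylamide group as before, but its double bond now goes to C4, and C6 holds the azide through N3. N7 is now the terminal atom, with the formal negative charge. The drawing asks for two changes beside the ones we began with: C4-C1 rises to a double bond and C1-C6 drops to a single bond. N2 stays in the middle of the azide on both sides.

The drawing leaves open what the energy and the distances do along the path, so we agree on our terms. What follows is electronic energy at B3LYP-D3(BJ)/def2-SVP in the gas phase, with each barrier counted from the minimum at the reactant end of the path, wherever nothing else is named. The bond orders are of Wiberg's kind, in the IAO basis.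

We put a finger on N3-C6 and N7-C4 and go along the path. 4% of the way along the stretch of the path in which the bonds change, the electronic energy at B3LYP-D3(BJ)/def2-SVP in the gas phase lies 9.9 kcal/mol above the minimum at the reactant end of the path; N3-C6 measures 2.60 Å (bond order 0.05), N7-C4 measures 1.54 Å (0.87).

How high is the climb? The calculation gives a 27.0 kcal/mol barrier in electronic energy above the minimum at the reactant end of the path at B3LYP-D3(BJ)/def2-SVP in the gas phase. Beside it stands a 28.8 kcal/mol barrier in electronic energy above the minimum at the reactant end of the path at ωB97M-V/def2-TZVP//B3LYP-D3(BJ)/def2-SVP in the gas phase.

Where does the transition state lie? Judged by how far the bond changes have come at the transition state, 52% on average (under 40% early, over 60% late), the transition state is central; the per cent of the stretch says where it lies on the way, which is another measure. Along the path the bonds change in one stage.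

We return to N3 with C6, and to N7 with C4. 51% of the way along the stretch of the path in which the bonds change, the electronic energy at B3LYP-D3(BJ)/def2-SVP in the gas phase lies 27.0 kcal/mol above the minimum at the reactant end of the path; N3-C6 measures 2.06 Å (bond order 0.40), N7-C4 measures 2.10 Å (0.36). The path goes on beyond the point at 51% of that stretch: the energy there is still 23.7 kcal/mol above the minimum at the product end of the path. The step carries a reaction energy of 3.3 kcal/mol in electronic energy between the minima at the two ends of the path at B3LYP-D3(BJ)/def2-SVP in the gas phase.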